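To which neighbouring ring carbon does the silyl group of `CC(C)[C:3]1=[CH:6][CH:8]=[CH:5][C@H:9]1[SiH3:7]` shift, and how high is the barrier for each shift?

The drawing shows a five-membered carbon ring. The silyl group stands on C9, the one ring carbon that has no ring double bond, and C9 also carries a hydrogen. C9 has two ring neighbours. C3 carries the isopropyl group and is double-bonded to C6; C5 carries a hydrogen and is double-bonded to C8. C6 and C8 each carry a hydrogen and are joined by a single bond. The silicon therefore has two places to go: a carbon bearing hydrogen, or the carbon bearing the isopropyl group.

For the charges further on, the bond orders are of Wiberg's kind, in the IAO basis and the charges are IAO charges, at B3LYP-D3(BJ)/def2-SVP.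

Path 1 is drawn as `CC(C)[C:3]1=[CH:6][CH:8]=[CH:5][C@H:9]1[SiH3:7]>>CC(C)[C:3]1=[CH:9][C@H:5]([SiH3:7])[CH:8]=[CH:6]1`. Here Si7-C5 forms and Si7-C9 breaks. C5-C8 and C6-C3 drop to single bonds, while C9-C3 and C8-C6 rise to double bonds. Path 2 is drawn as `CC(C)[C:3]1=[CH:6][CH:8]=[CH:5][C@@H:9]1[SiH3:7]>>CC(C)[C@@:3]1([SiH3:7])[CH:6]=[CH:8][CH:5]=[CH:9]1`. Here Si7-C3 forms and Si7-C9 breaks. C3-C6 and C8-C5 drop to single bonds, while C9-C5 and C6-C8 rise to double bonds. The reactants drawn for the two paths are mirror images, and either enantiomer can take either path. Path 1 ends at `CC(C)[C:3]1=[CH:9][C@H:5]([SiH3:7])[CH:8]=[CH:6]1`, where C5 carries the silyl group and a hydrogen. Path 2 ends at `CC(C)[C:3]1([SiH3:7])[CH:6]=[CH:8][CH:5]=[CH:9]1`, where C3 carries the silyl group and the isopropyl group and has no hydrogen.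

Two questions are open. How far has the silicon moved at each transition state? How high is each barrier?

Start with the two bonds to silicon in the first shift. Si7-C5 at the transition state of path 1, 2.14 Å, and Si7-C9, 2.14 Å, are about the same. The second shift has its own pair of bonds to silicon. Si7-C3 at the transition state of path 2, 2.15 Å, and Si7-C9, 2.16 Å, are about the same. As for the position along each path, the transition state is central in both paths.

Now the energies: what follows is electronic energy at ωB97M-V/def2-TZVP on geometries from B3LYP-D3(BJ)/def2-SVP in the gas phase, with each barrier counted from the reactant at its lowest located minimum, wherever nothing else is named. On the height of each barrier, the barrier in electronic energy above the reactant at its lowest located minimum at ωB97M-V/def2-TZVP//B3LYP-D3(BJ)/def2-SVP in the gas phase on path 1, 13.2 kcal/mol, and that on path 2, 13.1 kcal/mol, are about the same. Put as a gap, the barrier in electronic energy above the reactant at its lowest located minimum at ωB97M-V/def2-TZVP//B3LYP-D3(BJ)/def2-SVP in the gas phase of path 2 and that of path 1 lie 0.1 kcal/mol apart, which counts as about the same. For the verdict, path 2 and path 1 lie too close to name a winner.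

What separates the two transition states? The shared features come first: the two paths are about the same in the Si7-C9 distance, the charge on Si7 and the charge on C9, all at the transition state. The drawings point to the receiving carbon as the place to look next, with a hydrogen on C5 and the isopropyl group on C3. What charge does each receiving carbon carry? The receiving carbon of the first shift carries a charge of -0.25 e on C5 at the transition state of path 1, and its counterpart in the second shift carries a charge of -0.10 e on C3 at the transition state of path 2.

What of the two ends of the paths, the products drawn above? The reaction energy in electronic energy between the reactant and the product, each at its lowest located minimum at ωB97M-V/def2-TZVP//B3LYP-D3(BJ)/def2-SVP in the gas phase on path 1, -0.2 kcal/mol, is lower than that on path 2, 3.3 kcal/mol.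

Turning to the method of the geometries, the barrier in electronic energy above the reactant at its lowest located minimum at B3LYP-D3(BJ)/def2-SVP in the gas phase on path 1, 14.6 kcal/mol, and that on path 2, 14.7 kcal/mol, are about the same.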